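Which bonds have to be made and broken in `COC(=O)[C:6](C)=[N+:1]=[N-:3].[CH2:8]=[CH2:5]>>COC(=O)[C@:6]1(C)[N:1]=[N:3][CH2:5][CH2:8]1`, and how high is the barrier?

Start with the bonds. Two bonds form, C6-C8 and N3-C5, and no bond breaks outright. C6-N1 drops to a single bond, and C8-C5 drops to a single bond. N1-N3 is drawn as a double bond on both sides of the arrow, so I give it no word of change here.

Now walk through the left side atom by atom. C6 is the diazo carbon: it carries a methyl group, the ester group and N1. N1 is the central nitrogen and bears the formal plus charge, and N3 is the terminal nitrogen and bears the formal minus charge. The other partner is ethene, with C5 and C8 as its two methylene ends. Each end of the three-atom chain C6, N1, N3 has a carbon of ethene to bond to: C6 takes C8, and N3 takes C5.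

Then the right side. Go round the product from C6 to N1, to N3, to C5, to C8 and back to C6, and you have counted a ring of five atoms. Three of those atoms come from the diazo compound and two from ethene, and no nitrogen is lost. The formal charges are gone, and N1 and N3 stand joined by the double bond of the ring. C6 now has four different neighbours, the methyl group, the ester group, N1 and C8, so it is a stereocentre, and the product is drawn as one hand. C5 and C8 are methylene carbons of the ring, joined to each other by a single bond.

In the calculation, the saddle point between these two sides has the reacting atoms in a ring of five atoms, and its ester carbonyl group is s-trans to the reacting C6-N1 double bond.

So how high is the climb to it?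

No structure was relaxed in a solvent: each number there rests on single points at the gas-phase geometries and is set against the gas phase; energies are electronic, at B3LYP-D3(BJ)/def2-SVP, the barrier counted from the complex of the two partners; 0.5 kcal/mol or less counts as about the same.

For this step the calculation finds a barrier of 18.3 kcal/mol in the gas phase.

Acetonitrile lowers the barrier by 0.2 kcal/mol in the conductor-like model and lowers it by 1.5 kcal/mol in SMD: the first counts as about the same as in the gas phase.

Toluene lowers the barrier by 0.1 kcal/mol in the conductor-like model and lowers it by 1.2 kcal/mol in SMD: the first counts as about the same as in the gas phase.

Between the two solvents in the conductor-like model the barrier differs by 0.1 kcal/mol, which counts as about the same.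

By charge is meant the IAO charge.

The labelled atoms are C6, N1 and N3 of the diazo compound and C5 and C8 of ethene: C6-C8 and N3-C5 form at them, and C6-N1 and C8-C5 drop to single bonds.

Signs aside, the labelled atoms bear 0.23 e less charge at the transition state than at the reactant end of the path.

Of every 100 steps computed alike whose labelled atoms bear over 0.10 e less charge, signs aside, at the transition state, acetonitrile in the conductor-like model lowers the barrier in 31, leaves it about the same in 36 and raises it in 33: this step is one of the 36 with about the same barrier; in SMD acetonitrile lowers this step's barrier.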